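Start with what is drawn: `CC(C)/[CH:3]=[S+:1]/[O-:5].CC(C)(C)[C:9]#[CH:6]>>CC(C)[C@H:3]1[S:1][O:5][CH:6]=[C:9]1C(C)(C)C`. The partner `CC(C)/[CH:3]=[S+:1]/[O-:5]` carries an isopropyl group on C3, and C3 is double-bonded to S1, which bears O5. The alkyne `[CH:6]#[C:9]C(C)(C)C` has a hydrogen on C6 and a tert-butyl group on C9. In the second reaction the alkyne is `[CH:6]#[C:9]C1OCCO1`, with a 1,3-dioxolan-2-yl group on C9, and the other partner stays `CC(C)/[CH:3]=[S+:1]/[O-:5]`. That group is the one change. Two bonds form, C3-C9 and O5-C6, and a ring of five atoms closes, as in `CC(C)[C@H:3]1[S:1][O:5][CH:6]=[C:9]1C(C)(C)C`. C3-S1 drops to a single bond and C9-C6 drops to a double bond. The varied group therefore sits right on an atom that gains a bond, and C3 already carries its isopropyl group.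

The forecaster expected the three methyls of the tert-butyl group to push the two partners apart along C3-C9. The forecaster thought that this alkyl group would give the alkyne no electronic help. It reasoned that the 1,3-dioxolan-2-yl group could turn its one acetal hydrogen toward the isopropyl group and would ask for less room. The forecaster argued that the two ring oxygens would pull electron density from the alkyne and make the triple bond a better partner for C3. The forecaster concluded that the 1,3-dioxolan-2-yl member would have the lower barrier, and it guessed a figure for the gap between the two.

The level is ωB97M-V/def2-TZVP//B3LYP-D3(BJ)/def2-SVP in the gas phase and the energies are given in electronic energy, unless something else is named; a barrier is counted from the complex of the two partners. On the order of the two members, the blind forecast that the 1,3-dioxolan-2-yl member would have the lower barrier holds: the barrier in electronic energy above the complex of the two partners at ωB97M-V/def2-TZVP//B3LYP-D3(BJ)/def2-SVP in the gas phase for the tert-butyl member, 29.8 kcal/mol, is higher than that for the 1,3-dioxolan-2-yl member, 24.4 kcal/mol. The blind forecast of 2.5 kcal/mol for the gap by which the 1,3-dioxolan-2-yl member would lie below the other, both barriers taken in electronic energy above the complex of the two partners at ωB97M-V/def2-TZVP//B3LYP-D3(BJ)/def2-SVP in the gas phase, came out 2.9 kcal/mol too small. In the calculation, the barrier in electronic energy above the complex of the two partners at ωB97M-V/def2-TZVP//B3LYP-D3(BJ)/def2-SVP in the gas phase of the 1,3-dioxolan-2-yl member lies 5.4 kcal/mol below that of the tert-butyl member.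

Now the transition states, bond by bond. For these, by bond order is meant the Wiberg bond order in the IAO basis, by charge the IAO charge, at B3LYP-D3(BJ)/def2-SVP. The change sits on C9, and the bond to ask about now is C3-C9. C3-C9 at the transition state of the 1,3-dioxolan-2-yl member, 2.27 Å, is shorter than that bond at the transition state of the tert-butyl member, 2.39 Å. Then comes the other new bond, O5-C6, at the alkyne's hydrogen-bearing carbon. O5-C6 at the transition state of the 1,3-dioxolan-2-yl member, 2.09 Å, is longer than that bond at the transition state of the tert-butyl member, 2.02 Å.

How evenly do the two new bonds change in each member? O5-C6 and C3-C9 are about equally far along at the transition state of the tert-butyl member, and C3-C9 and O5-C6 are about equally far along at the transition state of the 1,3-dioxolan-2-yl member. Along the path, the transition state is early in both members. The optimised structures put -0.28 e on C3 at the transition state of the tert-butyl member and -0.26 e on C3 at the transition state of the 1,3-dioxolan-2-yl member. On the remaining reacting atoms, the two members are about the same in the charge on O5, the charge on C9 and the charge on C6, all at the transition state. At the end of the step, the reaction energy in electronic energy between the minima at the two ends of the path at ωB97M-V/def2-TZVP//B3LYP-D3(BJ)/def2-SVP in the gas phase for the 1,3-dioxolan-2-yl member, -51.4 kcal/mol, is lower than that for the tert-butyl member, -45.8 kcal/mol.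

Which way does the O5-C6 distance at the transition state go with the barrier in this pair?

In this pair the lower barrier in electronic energy above the complex of the two partners at ωB97M-V/def2-TZVP//B3LYP-D3(BJ)/def2-SVP in the gas phase goes with the longer O5-C6 distance at the transition state.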